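`O=[C:5]1[O:1][CH2:4][C@H:6]1C(F)(F)F`

Two ring bonds have to go: C6-C5 breaks and C4-O1 breaks. Nothing new is joined between separate atoms; what remains of the ring is shared out between the two fragments. The reactant `O=[C:5]1[O:1][CH2:4][C@H:6]1C(F)(F)F` is a ring of four atoms, O1, C4, C6 and C5. C5 is the carbonyl carbon and carries an oxygen outside the ring, C4 is a methylene group bound to O1, and C6 carries one hydrogen and the trifluoromethyl group. As drawn, C6-C4 rises to a double bond and O1-C5 rises to a double bond. The fragment that holds C5 and O1 leaves as `O=[C:5]=[O:1]`, and the fragment that holds C6 and C4 leaves as `FC(F)(F)[CH:6]=[CH2:4]`, with the trifluoromethyl group still on C6.

The drawn structures leave several things open. Does the ring open through an intermediate, or in one pass? Where on the way does the transition state lie? How high is the barrier? How long are the two breaking bonds at a given point, and how much bonding is left in them?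

Two conventions are needed to follow the path. For the bonding, bond orders are Wiberg bond orders in the IAO basis. For the energies, what follows is electronic energy at B3LYP-D3(BJ)/def2-SVP in the gas phase wherever nothing else is named, with each barrier counted from the minimum at the reactant end of the path.

On the shape of the path, the calculation finds that the path has a single stage. The walk begins on the reactant side, where the things to look at are the two ring bonds that separate the fragments, the one at the carbonyl carbon and the one at the ring oxygen: at 24% of the stretch of the path in which the bonds change the electronic energy at B3LYP-D3(BJ)/def2-SVP in the gas phase is 23.9 kcal/mol above the minimum at the reactant end of the path, with C6-C5 at 1.69 Å (bond order 0.78), C4-O1 at 1.80 Å (0.73).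

The next thing to locate is the top of the profile. In the computed path the transition state lies at 55% of the stretch of the path in which the bonds change, and judged by how far the bond changes have come, the transition state is central. The progress of each breaking bond has its own mark on the same scale: C6-C5 is half changed at 54% of the stretch of the path in which the bonds change, and C4-O1 is half changed at 46% of that stretch.

Beyond the top, the same two distances and their bond orders are worth reading again, now on the side of the products: at 73% of the stretch of the path in which the bonds change the electronic energy at B3LYP-D3(BJ)/def2-SVP in the gas phase is 33.0 kcal/mol above the minimum at the reactant end of the path, with C6-C5 at 2.06 Å (bond order 0.20), C4-O1 at 2.09 Å (0.11).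

What remains is the height of the top itself. The path's own level yields a barrier in electronic energy above the minimum at the reactant end of the path at B3LYP-D3(BJ)/def2-SVP in the gas phase that comes to 39.9 kcal/mol. A single-point energy on the same geometries yields a barrier in electronic energy above the minimum at the reactant end of the path at ωB97M-V/def2-TZVP//B3LYP-D3(BJ)/def2-SVP in the gas phase that comes to 43.3 kcal/mol.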